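`O=[c:3]1[o:1][c:4](-c2ccc(C3CCCC3)cc2)[n:7][s:9]1`

Look at what sits on the reacting atoms. C3 carries a carbonyl oxygen and stands between O1 and S9. C4 carries a phenyl ring with a cyclopentyl group para to it, and it stands between O1 and N7. N7 is bonded to S9, so you are looking at a five-membered ring. Here is the reaction as drawn: `O=[c:3]1[o:1][c:4](-c2ccc(C3CCCC3)cc2)[n:7][s:9]1>>O=[C:3]=[O:1].c1cc([C:4]#[N+:7][S-:9])ccc1C1CCCC1`. C4-O1 breaks, and S9-C3 breaks. As drawn, from left to right, this step is a loss of carbon dioxide from a 1,3,4-oxathiazol-2-one to a nitrile sulfide.

How high should the climb be? The forecaster reasoned that the ring would give up its stabilisation and that a high-energy dipole would be made. The forecaster expected a barrier kept down by carbon dioxide forming with its bonds largely in place. And the overall energy? The forecaster reasoned that the stable carbon dioxide and the reactive nitrile sulfide would nearly cancel. The products should then lie below the reactant.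

Now put energies on this: what follows is electronic energy at ωB97M-V/def2-TZVP on geometries from B3LYP-D3(BJ)/def2-SVP in the gas phase wherever nothing else is named, with each barrier counted from the reactant at its lowest located minimum. The calculation finds a barrier in electronic energy above the reactant at its lowest located minimum at ωB97M-V/def2-TZVP//B3LYP-D3(BJ)/def2-SVP in the gas phase that comes to 40.9 kcal/mol. The blind forecast of 33.0 kcal/mol for the barrier in electronic energy above the reactant at its lowest located minimum at ωB97M-V/def2-TZVP//B3LYP-D3(BJ)/def2-SVP in the gas phase came out 7.9 kcal/mol too low.

Is that the only number you can quote for this saddle point? Go through the kinds of energy. Next comes a barrier in electronic energy with zero-point energy above the reactant at its lowest located minimum at ωB97M-V/def2-TZVP//B3LYP-D3(BJ)/def2-SVP in the gas phase that comes to 38.8 kcal/mol. The enthalpy of activation is the enthalpy difference between the transition state and the reactant, which includes zero-point and thermal vibrational energy. The enthalpy ladder has a barrier in enthalpy above the reactant at its lowest located minimum at ωB97M-V/def2-TZVP//B3LYP-D3(BJ)/def2-SVP in the gas phase that comes to 39.4 kcal/mol. Free energy enters as a barrier in free energy (harmonic, 1 atm) above the reactant at its lowest located minimum at ωB97M-V/def2-TZVP//B3LYP-D3(BJ)/def2-SVP in the gas phase that comes to 36.7 kcal/mol. What of the low modes? Their treatment gives a barrier in free energy (low modes after Grimme, 1 atm) above the reactant at its lowest located minimum at ωB97M-V/def2-TZVP//B3LYP-D3(BJ)/def2-SVP in the gas phase that comes to 37.6 kcal/mol. And the standard state? Here you get a barrier in free energy (harmonic, 1 M) above the reactant at its lowest located minimum at ωB97M-V/def2-TZVP//B3LYP-D3(BJ)/def2-SVP in the gas phase that comes to 36.7 kcal/mol, and beside it a barrier in free energy (low modes after Grimme, 1 M) above the reactant at its lowest located minimum at ωB97M-V/def2-TZVP//B3LYP-D3(BJ)/def2-SVP in the gas phase that comes to 37.6 kcal/mol.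

Now change the method on fixed structures. Keeping the structures of the saddle point and of the minima on both sides as B3LYP-D3(BJ)/def2-SVP gave them, the barrier in electronic energy above the reactant at its lowest located minimum in the gas phase is 33.4 kcal/mol at B3LYP-D3(BJ)/def2-SVP, 33.8 kcal/mol at B3LYP-D3(BJ)/6-31G(d), 40.7 kcal/mol at M06-2X/6-31G(d), 39.5 kcal/mol at PBE0-D3(BJ)/def2-SVP and 40.9 kcal/mol at ωB97M-V/def2-TZVP. Take the shifts one at a time: in electronic energy in the gas phase, the change from B3LYP-D3(BJ)/def2-SVP to B3LYP-D3(BJ)/6-31G(d)//B3LYP-D3(BJ)/def2-SVP moves the barrier, counted from the reactant at its lowest located minimum, by 0.4 kcal/mol, which counts as about the same. The next comparison runs like this: in electronic energy in the gas phase, the change from B3LYP-D3(BJ)/def2-SVP to M06-2X/6-31G(d)//B3LYP-D3(BJ)/def2-SVP raises the barrier, counted from the reactant at its lowest located minimum, by 7.3 kcal/mol. The third reads across to a hybrid functional: in electronic energy in the gas phase, the change from B3LYP-D3(BJ)/def2-SVP to PBE0-D3(BJ)/def2-SVP//B3LYP-D3(BJ)/def2-SVP raises the barrier, counted from the reactant at its lowest located minimum, by 6.1 kcal/mol.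

What does a continuum around the molecule do? Going from the gas phase to a conductor-like polarizable continuum model of acetonitrile at B3LYP-D3(BJ)/def2-SVP, in electronic energy, lowers the barrier, counted from the reactant at its lowest located minimum, by 1.3 kcal/mol. Next, going from the gas phase to the SMD (solvation model based on density) continuum model of acetonitrile at B3LYP-D3(BJ)/def2-SVP, in electronic energy, lowers the barrier, counted from the reactant at its lowest located minimum, by 1.6 kcal/mol. For the other solvent, going from the gas phase to a conductor-like polarizable continuum model of toluene at B3LYP-D3(BJ)/def2-SVP, in electronic energy, moves the barrier, counted from the reactant at its lowest located minimum, by 0.7 kcal/mol, which counts as about the same. Its second model adds this: going from the gas phase to the SMD (solvation model based on density) continuum model of toluene at B3LYP-D3(BJ)/def2-SVP, in electronic energy, moves the barrier, counted from the reactant at its lowest located minimum, by 1.0 kcal/mol, which counts as about the same.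

Where does the step lead? The path ends with an 8.4 kcal/mol reaction energy in electronic energy between the minima at the two ends of the path at B3LYP-D3(BJ)/def2-SVP in the gas phase. The calculation reports a 17.1 kcal/mol reaction energy in electronic energy between the minima at the two ends of the path at ωB97M-V/def2-TZVP//B3LYP-D3(BJ)/def2-SVP in the gas phase. Separation brings a 21.6 kcal/mol reaction energy in electronic energy between the separate, relaxed molecules of the two sides at ωB97M-V/def2-TZVP//B3LYP-D3(BJ)/def2-SVP in the gas phase. The blind forecast of -4.0 kcal/mol for the reaction energy in electronic energy between the separate, relaxed molecules of the two sides at ωB97M-V/def2-TZVP//B3LYP-D3(BJ)/def2-SVP in the gas phase came out 25.6 kcal/mol too low.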